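Let us start with what sits on the reacting atoms. In `C/[N:5]=[CH:9]\C` N5 carries a methyl group, and C9 carries a methyl group and a hydrogen. In `C/[N:4]=[CH:1]\N` N4 carries a methyl group, and C1 carries a hydrogen and an amino group. The two molecules differ in one substituent: the imine carbon of the one bears a methyl group, the imine carbon of the other an amino group.

Here is the whole reaction on the board: `C/[N:5]=[CH:9]\C.C/[N:4]=[CH:1]\N>>C[N:4]1[C@@H:1](N)[N:5](C)[C@@H:9]1C`. Reading across the arrow, C1-N5 forms and N4-C9 forms. C1-N4 drops to a single bond, and C9-N5 drops to a single bond as well. The product as drawn holds a ring of four atoms, with N4, C1, N5 and C9 in that order around it. The amino group stays on C1, and the methyl group stays on C9.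

We need two conventions on the board. Energies are given in electronic energy at B3LYP-D3(BJ)/def2-SVP in the gas phase, unless something else is named, and a barrier is counted from the complex of the two partners. As for the bonds, the bond orders are of Wiberg's kind, in the IAO basis and the charges are IAO charges.

Now the path itself: the path runs in one stage. We have two new bonds to watch, C1-N5 and N4-C9. Do they change together, or one after the other? Along the path N4-C9 changes before C1-N5. At which points of the stretch does each of them reach the middle of its change? N4-C9 reaches half of its change at 36% of the stretch of the path in which the bonds change, and C1-N5 reaches half of its change at 67% of that stretch.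

Let us stand at N4 and C9 now, and keep C1 and N5 in view. 50% into the stretch of the path in which the bonds change, the electronic energy at B3LYP-D3(BJ)/def2-SVP in the gas phase stands at 44.1 kcal/mol above the complex of the two partners; C1-N5 is 2.39 Å long (bond order 0.18), N4-C9 is 1.55 Å long (0.80). How high is the top of the climb? The calculation gives a 44.2 kcal/mol barrier in electronic energy above the complex of the two partners at B3LYP-D3(BJ)/def2-SVP in the gas phase, and beside it stands a 45.8 kcal/mol barrier in electronic energy above the complex of the two partners at ωB97M-V/def2-TZVP//B3LYP-D3(BJ)/def2-SVP in the gas phase.

Where does that saddle point lie on the stretch? The transition state lies at 53% of the stretch of the path in which the bonds change, and judged by how far the bond changes have come, the transition state is central. Which of the two new bonds has come further there? At the transition state, C1-N5 is less advanced than N4-C9.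

We go on along the path and look again at C1-N5, with N4-C9 beside it. 99% into the stretch of the path in which the bonds change, the electronic energy at B3LYP-D3(BJ)/def2-SVP in the gas phase stands at 17.0 kcal/mol above the complex of the two partners; C1-N5 is 1.63 Å long (bond order 0.86), N4-C9 is 1.44 Å long (0.99). At 99% of that stretch the path is not yet at its end: the energy there lies 15.2 kcal/mol above the minimum at the product end of the path. The calculation finds a reaction energy of 1.8 kcal/mol in electronic energy between the minima at the two ends of the path at B3LYP-D3(BJ)/def2-SVP in the gas phase.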